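`C[C:4]([CH:6]=[CH2:3])=[CH2:5].C/[CH:1]=[CH:7]/C=O`

One group changes between the two reactions: the formyl group on C7 of `C/[CH:1]=[CH:7]/C=O` is replaced by the nitro group on C7 of `C/[CH:1]=[CH:7]/[N+](=O)[O-]`. The partner `C=CC(=C)C` and the methyl group on C1 are shared by both. Where does the varied group sit relative to the reacting atoms? The formyl member's reaction is `C[C:4]([CH:6]=[CH2:3])=[CH2:5].C/[CH:1]=[CH:7]/C=O>>C[C:4]1=[CH:6][CH2:3][C@H:1](C)[C@@H:7](C=O)[CH2:5]1`, and the nitro member carries the same labels. C5-C7 forms at the very carbon that holds the group, and C3-C1 forms at its neighbour. In the same step, C1-C7, C3-C6 and C4-C5 drop to single bonds, and C6-C4 rises to a double bond.

A sceptic needs several things before saying anything about this change. How high is the barrier in each member? Does the new bond on the substituted carbon respond to the change of group, or the new bond at its neighbour, or both? What charge does C7 carry? Where does each step end?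

The barrier needs a convention before it can be read: energies are given in electronic energy at ωB97M-V/def2-TZVP//B3LYP-D3(BJ)/def2-SVP in the gas phase, unless something else is named, and a barrier is counted from the separated molecules. In the calculation, going from the nitro member to the formyl member raises the barrier in electronic energy above the separated molecules at ωB97M-V/def2-TZVP//B3LYP-D3(BJ)/def2-SVP in the gas phase by 1.3 kcal/mol, from 17.7 kcal/mol to 19.0 kcal/mol.

That pair of energies leaves the bonds unexamined, so what does each transition state look like? A measure has to be fixed for this: the bond orders are of Wiberg's kind, in the IAO basis and the charges are IAO charges, at B3LYP-D3(BJ)/def2-SVP.

The bond to examine at the outset is the one on the carbon that carries the group. How far has C5-C7 come in each member, and what charges sit on the other reacting carbons? The two members are about the same in the share of its change in bond order that C5-C7 has made, the charge on C3, the charge on C5 and the charge on C1, all at the transition state.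

Now the neighbouring end of the dienophile: how far has C3-C1 come? The share of its change in bond order that C3-C1 has made at the transition state of the nitro member, 41%, is smaller than that at the transition state of the formyl member, 49%. How do the two new bonds stand against each other in the formyl member? At the transition state of the formyl member, C5-C7 is less advanced than C3-C1. And where do the transition states lie on the path from reactants to product? The transition state is early in both members.

One reacting atom is still open, C7 itself. What charge does it carry in each member? The charge on C7 at the transition state of the nitro member, -0.12 e, is more positive than that at the transition state of the formyl member, -0.19 e.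

Where does each step end, once the new ring has closed? By the computed energies, the reaction energy in electronic energy between the separate, relaxed molecules of the two sides at ωB97M-V/def2-TZVP//B3LYP-D3(BJ)/def2-SVP in the gas phase for the nitro member, -49.7 kcal/mol, is lower than that for the formyl member, -42.6 kcal/mol.

Does the comparison of barriers hang on the method used for the energies? The barrier in electronic energy above the separated molecules at B3LYP-D3(BJ)/def2-SVP in the gas phase for the formyl member, 11.7 kcal/mol, is higher than that for the nitro member, 10.1 kcal/mol.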